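Which bonds change in `C[Si](C)(C)C/C=[C:6]1/[CH2:8][C:2](=O)[O:4]1>>C[Si](C)(C)CC=[C:6]=[CH2:8].O=[C:2]=[O:4]`, and how large is the barrier of this step? The step drawn here, read from left to right, is a loss of carbon dioxide from a 4-alkylidene beta-lactone to an allene. Two bonds have to break, C8-C2 and O4-C6, and C8-C6 rises to a double bond and C2-O4 rises to a double bond. The reactant holds a four-membered ring of C6, C8, C2 and O4, and the two breaking bonds are opposite edges of that ring. C2 is the carbonyl carbon: it bears an exocyclic oxygen by a double bond and is joined to the ring oxygen O4 and to C8. C8 is a methylene carbon with two hydrogens, linking C2 to C6. C6 bears O4 and C8 in the ring, and outside the ring a double bond to a carbon with one hydrogen. That carbon carries a methylene group joined to silicon, and the silicon bears three methyl groups. The products are two separate molecules. In the allene, C6 stands between two double bonds and C8 is a terminal methylene end; in carbon dioxide, C2 bears two double bonds to oxygen, one of them to O4. In this class one molecule passes through the saddle point; its barriers here are measured from the reactant at its lowest located minimum, at B3LYP-D3(BJ)/def2-SVP, gas phase, on that level's own geometries and harmonic frequencies. The energy that vibrations keep at absolute zero, the zero-point energy, differs between starting point and saddle point: that difference is added to the electronic barrier. For this step the calculation gives 43.4 kcal/mol in electronic energy and 40.5 kcal/mol with zero-point energy: its correction is -2.9 kcal/mol. 60 steps of the class are counted: their median correction is -3.0 kcal/mol, and four of five run from -3.3 kcal/mol to -2.7 kcal/mol; this step's correction lies inside that range. With 3.0 kcal/mol taken off, the electronic barrier met the barrier with zero-point energy within 0.3 kcal/mol in at least four of five counted steps; the same serves for a further step of the class. On this step the rule predicts 40.4 kcal/mol, the calculation finds 40.5 kcal/mol, 0.1 kcal/mol away, inside the margin.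

How often such an estimate holds was counted on some computed cases of the class; for further cases it may hold less often.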